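`c1cc([C@@H:11]2[CH:6]=[CH:10][CH2:8][CH:4]=[CH:3]2)ccn1`

The forecaster pictured one concerted event on seeing the structures: H11 and H8 would leave the ring together and close into a hydrogen molecule. The reactant `[CH:10]1=[CH:6][CH:11](c2ccncc2)[CH:3]=[CH:4][CH2:8]1` is a six-membered carbocycle with a pyridyl group on C11. C11 carries H11, the opposite ring carbon C8 carries H8, and C6-C10 and C4-C3 are the two ring double bonds as drawn. The products are `[cH:8]1[cH:10][cH:6][c:11](-c2ccncc2)[cH:3][cH:4]1` and `[H][H]`. Two bonds break, H11-C11 and C8-H8, one forms, H11-H8, and the carbocycle becomes a benzene ring.

The forecaster reasoned that the barrier would be set by two carbon-hydrogen bonds breaking at once. The forming H11-H8 bond should repay part of that cost. The stabilisation of the new benzene ring should arrive in full only after the transition state. The two hydrogens would also have to be brought together to bonding distance. The forecaster thought the pyridyl group could delocalise partial radical character at C11 and lower the barrier slightly. For the lengths, the forecaster expected both carbon-hydrogen bonds to stretch to a roughly similar degree. The pyridyl group was thought to break the symmetry a little. The forecaster reasoned that H11-C11 would be somewhat further advanced than C8-H8 because the aryl group would stabilise C11. The forecaster concluded that the transition state should be central, with bond breaking and bond forming equally under way.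

The calculation takes up these questions in turn. Energies come first: what follows is electronic energy with zero-point energy at ωB97M-V/def2-TZVP on geometries from B3LYP-D3(BJ)/def2-SVP in the gas phase wherever nothing else is named, with each barrier counted from the minimum at the reactant end of the path. For the loss of H11 and H8 from the ring, the calculation gives a barrier of 43.7 kcal/mol in electronic energy with zero-point energy above the minimum at the reactant end of the path at ωB97M-V/def2-TZVP//B3LYP-D3(BJ)/def2-SVP in the gas phase. The blind forecast of 41.0 kcal/mol for the barrier in electronic energy with zero-point energy above the minimum at the reactant end of the path at ωB97M-V/def2-TZVP//B3LYP-D3(BJ)/def2-SVP in the gas phase came out 2.7 kcal/mol too low. The step as a whole comes with a reaction energy of -9.4 kcal/mol in electronic energy with zero-point energy between the minima at the two ends of the path at ωB97M-V/def2-TZVP//B3LYP-D3(BJ)/def2-SVP in the gas phase.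

The geometry comes next. The stretch starts from H11-C11 measuring 1.11 Å at the reactant end of the path and C8-H8 measuring 1.11 Å. The optimised structure then has H11-C11 measuring 1.50 Å at the transition state; the forecast of 1.50 Å for H11-C11 came out exactly right, which counts as a hit. For the second carbon-hydrogen bond there is C8-H8 measuring 1.46 Å, and here the forecast of 1.45 Å for C8-H8 came out 0.01 Å too short, which counts as a hit. C8-H8 at the transition state, 1.46 Å, is shorter than H11-C11, 1.50 Å. The forming bond comes in with H11-H8 measuring 1.05 Å at the transition state, set against H11-H8 measuring 0.76 Å at the product end of the path.

The next measure comes from the electrons. Bond orders are Wiberg bond orders in the IAO basis and charges are IAO charges, at B3LYP-D3(BJ)/def2-SVP. The three bonds that break or form show a bond order of 0.46 for H11-C11 at the transition state, a bond order of 0.48 for C8-H8 and a bond order of 0.40 for H11-H8. At C11 the ring has a bond order of 1.16 for C11-C6 and a bond order of 1.15 for C11-C3. At C8 it has a bond order of 1.17 for C10-C8 and a bond order of 1.17 for C8-C4. The remaining ring bonds stand at a bond order of 1.72 for C6-C10 and a bond order of 1.73 for C4-C3. The two departing hydrogens start with a charge of 0.13 e on H11 at the reactant end of the path and a charge of 0.14 e on H8. Their charges then read a charge of 0.03 e on H11 at the transition state and a charge of 0.04 e on H8.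

Progress along the reaction can now be put in shares. H11-C11 has covered 50% of the way to its product bond order, and C8-H8 has covered 48% of the way to its product bond order. H11-H8 has covered 40% of the way to its product bond order. On average the three forming and breaking bonds stand at 46% of their change in bond order. The three bonds come with a synchronicity of 0.94 at the transition state. H11-C11 and C8-H8 are about equally far along at the transition state. The path has a single stage, and along the path H11-C11 and C8-H8 change together. As for the character of the saddle point, the blind forecast that the transition state would be central holds: this is a central transition state.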